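The reactant `C/[C:1](=[N:4]\C1CC1)[N-:7][N+:9]#[C:3]C1CC1` is an open chain whose two reacting ends are C3 and N4. C3 stands at the end of a triple bond to N9 and carries a cyclopropyl group. N4 stands in a double bond to C1 and carries a second cyclopropyl group, and C1 bears a methyl group. Between C1 and N9 lies N7 with a formal negative charge, and N9 has a formal positive charge. The step as drawn is `C/[C:1](=[N:4]\C1CC1)[N-:7][N+:9]#[C:3]C1CC1>>C[c:1]1[n:4](C2CC2)[c:3](C2CC2)[n:9][n:7]1`: C3-N4 forms and the chain closes. The drawn product has a five-membered ring.

The second member changes one group. In `C/[C:1](=[N:4]\C1CC1)[N-:7][N+:9]#[C:3]c1ccccc1F` a 2-fluorophenyl group stands on C3 in place of the cyclopropyl group, and the rest of the molecule is drawn alike. The change sits directly on an atom that gains a bond. Two questions are open. What does the exchange do to the barrier, and what does it do to the new bond at the transition state?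

For the energies from here on, unless something else is named, an energy here is an electronic energy at ωB97M-V/def2-TZVP on geometries from B3LYP-D3(BJ)/def2-SVP in the gas phase and a barrier is counted from the reactant at its lowest located minimum. In the calculation, going from the cyclopropyl member to the 2-fluorophenyl member raises the barrier in electronic energy above the reactant at its lowest located minimum at ωB97M-V/def2-TZVP//B3LYP-D3(BJ)/def2-SVP in the gas phase by 1.6 kcal/mol, from 2.8 kcal/mol to 4.4 kcal/mol.

Now the transition states of the two members, and C3-N4 is the bond to look at, with the exchanged group on one of its ends. How long is it there? In the optimised structures, C3-N4 at the transition state of the 2-fluorophenyl member, 2.42 Å, is shorter than that bond at the transition state of the cyclopropyl member, 2.47 Å. How far has the bond come? Bond orders are Wiberg bond orders in the IAO basis, at B3LYP-D3(BJ)/def2-SVP. On that measure, the share of its change in bond order that C3-N4 has made at the transition state of the cyclopropyl member, 11%, and that at the transition state of the 2-fluorophenyl member, 14%, are about the same. As for the place on the path, the transition state is early in both members.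

Where does the step end for each member? The reaction energy in electronic energy between the reactant and the product, each at its lowest located minimum at ωB97M-V/def2-TZVP//B3LYP-D3(BJ)/def2-SVP in the gas phase for the cyclopropyl member, -63.2 kcal/mol, and that for the 2-fluorophenyl member, -64.0 kcal/mol, are about the same. A second look at the two barriers closes the comparison: the barrier in electronic energy above the reactant at its lowest located minimum at B3LYP-D3(BJ)/def2-SVP in the gas phase for the cyclopropyl member, 4.5 kcal/mol, and that for the 2-fluorophenyl member, 5.5 kcal/mol, are about the same.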